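Groups on the reacting atoms, straight from the drawing: `C[N:5]1[C:6](=O)[CH2:9][C@@H:1]1c1ccncc1>>C[N:5]=[C:6]=O.c1cc([CH:1]=[CH2:9])ccn1`. As drawn, from left to right, this step is a [2+2] cycloreversion of a beta-lactam to an alkene and an isocyanate.

The left side is one molecule and the right side two. Start at the nitrogen. N5 carries a methyl group and has two ring bonds, one to the carbonyl carbon C6 and one to C1. C6 carries the carbonyl oxygen, and its other ring bond goes to C9. C9 is a methylene with two hydrogens and no other substituent, bonded to C6 on one side and to C1 on the other. C1 carries one hydrogen and the pyridine ring, attached through the ring carbon opposite the pyridine nitrogen. C1 is also the one stereocentre in the drawing. Going around the lactam, the four ring members are N5, C6, C9 and C1, and C1 closes back onto N5.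

Two ring bonds break, and they stand opposite each other in the four-membered ring. C9-C6 breaks. C1-N5 breaks. The other two ring bonds stay in place and change their order. C9-C1 rises to a double bond. N5-C6 rises to a double bond. The pyridine ring is the same on both sides of the arrow, and every hydrogen stays on its own atom.

New on the right are two molecules. One is a vinyl group on the pyridine ring, where C1 now bears one hydrogen, the ring and a double bond to C9, and the stereocentre is gone. The other is methyl isocyanate, where C6 now bears double bonds to N5 and to the oxygen, and N5 keeps its methyl group.

Both barriers count from the reactant at its lowest located minimum, at B3LYP-D3(BJ)/def2-SVP in the gas phase, with geometries and harmonic frequencies of that level; in this class one molecule passes through the saddle point. Zero-point energy is what a molecule's vibrations keep at absolute zero; a barrier takes in its change from starting point to saddle point. This reaction's barrier: 51.1 kcal/mol in electronic energy, 48.5 kcal/mol with zero-point energy; the correction is -2.6 kcal/mol. 43 reactions of the class are counted: their median correction is -3.3 kcal/mol, and four of five run from -3.5 kcal/mol to -2.5 kcal/mol. Among these reactions a correction of -3.3 kcal/mol brought the electronic barrier to the one with zero-point energy, within a margin of 0.8 kcal/mol, in at least four cases in five. What the median correction gives here, 47.8 kcal/mol, misses the computed 48.5 kcal/mol by 0.7 kcal/mol: inside the margin.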